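How far along its path does the saddle point of this step lie, and where does that place the step among others of its class?

Read off the drawn reaction, `C[C@@:9]12[CH:3]=[CH:6][C@@H:7]([C:4](=O)[O:5]1)[C:2](C(F)(F)F)=[CH:1]2>>C[c:9]1[cH:3][cH:6][cH:7][c:2](C(F)(F)F)[cH:1]1.O=[C:4]=[O:5]`, a methyl group sits on C9 and a hydrogen on C7, and these two carbons are the bridgeheads of the bicycle. C9 also carries O5, and C7 also carries C4, the carbonyl carbon of the ester group. C4 and O5 make up one of the three bridges between C9 and C7. The other two bridges each hold a carbon-carbon double bond, C6-C3 in the one and C2-C1 in the other. The trifluoromethyl group stands on C2, right next to C7. C1, right next to C9, bears a hydrogen, and so do C3 and C6.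

As drawn, from left to right, this step is a retro-Diels-Alder loss of carbon dioxide from the bicyclic adduct of a 2-pyrone and an alkyne.

Two bonds break, C7-C4 and C9-O5, and both belong to the bridge of the ester group. Each bridgehead thus lets go of one end of that bridge. C4 keeps its carbonyl oxygen, and O5-C4 rises to a double bond. The bridge leaves as `O=[C:4]=[O:5]`. No bond forms between atoms that are apart in the drawn reactant. The six carbons left behind, C9, C3, C6, C7, C2 and C1, stay joined in their ring, and that ring is the benzene ring of `C[c:9]1[cH:3][cH:6][cH:7][c:2](C(F)(F)F)[cH:1]1`. On the way there, C7-C6, C7-C2, C3-C9 and C9-C1 gain double-bond character, and C6-C3 and C2-C1, drawn double in the reactant, become bonds of the benzene ring. The substituents stay where they are: the methyl group on C9, the trifluoromethyl group on C2, with C1 between these two carbons, and the hydrogen on C7, which is now a ring hydrogen. No hydrogen moves in this step. The bonds to watch along the path are therefore the two that break, C7-C4 and C9-O5.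

How far a bond has come means the share that it has made of its change in Wiberg bond order between the path's two ends; energies are electronic, at B3LYP-D3(BJ)/def2-SVP, in the gas phase, counted from the minimum at the reactant end of the path.

The step has a barrier of 12.9 kcal/mol and a reaction energy of -51.8 kcal/mol.

At the saddle point C7-C4 measures 1.74 Å (bond order 0.66) and C9-O5 measures 1.94 Å (bond order 0.43).

39%: so far, on the mean, the two breaking bonds have come at the saddle point; over 372 steps of the class, computed alike, the median is 39%, and the middle eight tenths run from 36% to 41%: this step lies inside that span.

Up to a reaction energy of -53.4 kcal/mol, their median, these steps make up the more downhill half, with saddle points at a median of 39%; the other half at 39%: within a point of each other: in this class the two halves do not part; this step is of the less downhill half.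

Taken class by class, 167 classes computed alike: the classes' saddle points lie at a median of 26% in the third with the most downhill median reaction energies (-107.9 kcal/mol to -35.0 kcal/mol), 39% in the middle third, 51% in the third at the uphill end (-7.8 kcal/mol to +38.4 kcal/mol); this step's class, at -53.4 kcal/mol, belongs to the first third; for related steps textbooks know this direction, the more downhill the earlier the saddle point, as the Hammond postulate.

Over the steps of this step's class the bond in C7-C4's place is the further along at the saddle point in 0 of every 100, the one in C9-O5's place in 83; in 17 the two are level or no call can be made; in this step C9-O5 is the further along.

A next step of this step's class has 3 points to allow for around the class's median: eight of ten or more of its steps keep within that.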